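Let us put `CCON(C)C(C)=O` on the board next to `CC[N+](C)([O-])C(C)=O` and begin where the forecaster began. The forecaster pictured the ethyl carbon sitting over the nitrogen-oxygen bond with partial bonds to both heteroatoms. It reasoned that such a tight arrangement would allow no approach from the back side of the migrating carbon, so the shift should be costly in itself. The forecaster argued that the nitrogen lone pair would be tied up with the neighbouring acetyl carbonyl, so the nitrogen should be a poor nucleophile and a poor place for positive charge. It thought that the negative oxygen of the product would have nothing around it to help, and that a primary carbon should give scant support to cationic character at the migrating centre. The forecaster concluded that the product should lie above the reactant, and that the transition state would therefore be late. For the geometry it expected a new carbon-nitrogen contact already drawn in and a carbon-oxygen bond stretched beyond its normal length.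

Now we read the drawn structures ourselves. In the labelled reaction `C[C:6](=O)[N:9](C)[O:5][CH2:2]C>>C[C:6](=O)[N+:9](C)([O-:5])[CH2:2]C` the ethyl carbon C2 starts on O5. C2-O5 breaks, C2-N9 forms, and O5 stays on N9 throughout. The product is drawn with a formal positive charge on N9 and a formal negative charge on O5. How does the path run? We note that the path has a single stage.

We go to the geometry of the saddle point, starting with the new bond. The optimised structure has a C2-N9 distance of 1.87 Å at the transition state, against a C2-N9 distance of 1.52 Å at the product end of the path. The blind forecast of 2.05 Å for C2-N9 at the transition state was 0.18 Å too long. For the bond to oxygen we start from a C2-O5 distance of 1.43 Å at the reactant end of the path, and the saddle point shows a C2-O5 distance of 1.94 Å at the transition state. On this second length, the forecast of 1.95 Å for C2-O5 was 0.01 Å too long, which counts as a hit.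

How far have the bonds come? A word on conventions: by bond order is meant the Wiberg bond order in the IAO basis, by charge the IAO charge, at B3LYP-D3(BJ)/def2-SVP. At the saddle point we find a C2-N9 bond order of 0.44 at the transition state and a C2-O5 bond order of 0.35. In terms of progress, C2-N9 has covered 49% of the way to its product bond order, while C2-O5 has covered 67% of the way to its product bond order. We can add that on average the two forming and breaking bonds stand at 58% of their change in bond order, and the calculation assigns a synchronicity of 0.84 at the transition state. As to where the saddle point sits along the path, the blind forecast that the transition state would be late does not hold: the transition state is central.

The charge on oxygen is worth a line on the board. The analysis puts -0.31 e on O5 at the reactant end of the path and -0.58 e on O5 at the transition state.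

That leaves the energies. For these, energies are given in electronic energy at ωB97M-V/def2-TZVP//B3LYP-D3(BJ)/def2-SVP in the gas phase, unless something else is named, and a barrier is counted from the minimum at the reactant end of the path. Across the path we have a reaction energy of 21.9 kcal/mol in electronic energy between the minima at the two ends of the path at ωB97M-V/def2-TZVP//B3LYP-D3(BJ)/def2-SVP in the gas phase. How high is the climb to the saddle point? The computed profile has a barrier in electronic energy above the minimum at the reactant end of the path at ωB97M-V/def2-TZVP//B3LYP-D3(BJ)/def2-SVP in the gas phase that comes to 76.3 kcal/mol. Set against that height, the blind forecast of 55.0 kcal/mol for the barrier in electronic energy above the minimum at the reactant end of the path at ωB97M-V/def2-TZVP//B3LYP-D3(BJ)/def2-SVP in the gas phase was 21.3 kcal/mol too low.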